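Name the bonds that have to be made and broken by their labels, and read them off `C/C(c1ccncc1)=[C:7]1/[CH2:9][C:5](=O)[O:8]1>>CC(c1ccncc1)=[C:7]=[CH2:9].O=[C:5]=[O:8]`. The step drawn here, read from left to right, is a loss of carbon dioxide from a 4-alkylidene beta-lactone to an allene. What do you have on the left? You have one molecule, built on a four-membered ring of C7, C9, C5 and O8. C7 is joined to O8 and C9, and it also carries a double bond outside the ring, to a carbon that bears a methyl group and a pyridine ring, attached at the position opposite the nitrogen. C9 is a methylene group between C7 and C5. C5 is a carbonyl carbon, bonded to the ring oxygen O8. Which bonds break? There are two: C9-C5 and O8-C7. Does a bond form between atoms that were apart? None does. What changes in the bonds that remain? C9-C7 rises to a double bond, and C5-O8 rises to a double bond. On the right you now have two molecules. The allene has C7 at its centre, double-bonded to C9, now a terminal methylene, and to the substituted carbon. Carbon dioxide has C5 double-bonded to O8 and to the carbonyl oxygen. The two barriers are taken from the reactant at its lowest located minimum; one level serves throughout, B3LYP-D3(BJ)/def2-SVP, for geometries and harmonic frequencies too; free energies are for an ideal gas at 1 atm, 298.15 K; in this class one molecule passes through the saddle point. Three terms lead from the electronic barrier to the free energy of activation: zero-point energy, thermal enthalpy, and minus the temperature times the entropy, each as a change. This step's barrier is 48.1 kcal/mol in electronic energy and 44.1 kcal/mol in free energy: a correction of -4.0 kcal/mol. Taken alone the entropy term amounts to -1.5 kcal/mol; with one molecule, translation is kept and rotation nearly so, and what changes is vibration. 60 steps of the class are counted: their median correction is -3.9 kcal/mol, and four of five run from -4.5 kcal/mol to -3.1 kcal/mol; this step's correction lies inside that range. A margin of 0.8 kcal/mol around the electronic barrier less 3.9 kcal/mol took in at least four in five of these steps: keep it for a further step. Here: 44.2 kcal/mol with the median correction, 44.1 kcal/mol by the calculation: 0.1 kcal/mol apart, inside the margin.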